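`N#CC[C:6]1=[CH:1][C@H:8](c2ccccc2)[S:7](=O)(=O)[CH2:4]1>>N#CC[C:6](/[CH:1]=[CH:8]/c1ccccc1)=[CH2:4].O=[S:7]=O`

`CC(=O)[C:6]1=[CH:1][C@H:8](c2ccccc2)[S:7](=O)(=O)[CH2:4]1>>CC(=O)[C:6](/[CH:1]=[CH:8]/c1ccccc1)=[CH2:4].O=[S:7]=O`

Read from left to right, both reactions drawn here are of one class: each is a cheletropic loss of sulfur dioxide from a 3-sulfolene to a diene.

The ring is the same in the cyanomethyl member and the acetyl member: five atoms, four of them carbon and one sulfur, with two oxygens on the sulfur and one carbon-carbon double bond. Walking round it, S7 is bonded to C8 and to C4. C8 is a stereocentre carrying a phenyl group and one hydrogen. C4 is a plain methylene. C1 carries one hydrogen and is double-bonded to C6, and C6 closes the ring by its bond to C4.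

In both reactions C8-S7 and C4-S7 break, and S7 leaves with its two oxygens as sulfur dioxide. C8-C1 rises to a double bond, C6-C4 rises to a double bond, and C1-C6 drops to a single bond. The ring is gone, and the other product is an open-chain diene with a methylene end at C4 and the phenyl group on C8, drawn trans across C8-C1.

The one change is the group on C6. The cyanomethyl member has a methylene there with a cyano group on it; the acetyl member has a carbonyl carbon bonded straight to C6, with a methyl group on that carbon. C6 has no bond to S7. The group therefore sits next to C4, one of the carbons that parts from sulfur, and C1 stands between C6 and C8. Each group comes through intact and stays on C6 in the diene.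

Both members' barriers are counted from the reactant at its lowest located minimum; two barriers that lie 1.0 kcal/mol or less apart count as too close to call; one set of geometries, from B3LYP-D3(BJ)/def2-SVP, serves both kinds of energy, and the harmonic frequencies come from there too; the numbers compared are barriers at B3LYP-D3(BJ)/def2-SVP in the gas phase; the free energies are for 298.15 K, each molecule taken as an ideal gas at 1 atm. In electronic energy the barrier is 15.5 kcal/mol for the cyanomethyl member and 14.1 kcal/mol for the acetyl member; between the two lies a gap of 1.4 kcal/mol, the acetyl member being the lower. The barriers in free energy are 13.1 kcal/mol for the cyanomethyl member and 12.2 kcal/mol for the acetyl member; the gap, 0.9 kcal/mol, is too close to call. Between electronic energy and free energy the two barriers move by -2.4 kcal/mol (the cyanomethyl member) and -1.9 kcal/mol (the acetyl member); with its sign, as the acetyl member's barrier less the cyanomethyl member's, the gap reads -1.4 kcal/mol and then -0.9 kcal/mol: a move of 0.5 kcal/mol. Taking the counted pairs of the class together, 397 pairs of 293 reactions, 2.5 kcal/mol is the median size of a barrier's move and 0.4 kcal/mol that of a gap's; eight of ten gaps move by 1.2 kcal/mol or less; where the gap is called in electronic energy, in 225 pairs, the order holds in free energy in 179, turns in none and is too close to call in 46; this pair is among those counted. With a further pair of the class in view, the estimate of the gap in free energy is the gap in electronic energy, to within 1.2 kcal/mol in eight cases of ten; a barrier by itself moves by 2.5 kcal/mol in the median, at least twice as far as a gap (0.4 kcal/mol); the 1.2 kcal/mol comes from the spread of the gaps' moves and says nothing of the error of the harmonic treatment. Here the gap moves by 0.5 kcal/mol, which is within the allowance of 1.2 kcal/mol; the order of the two is called in electronic energy and too close to call in free energy.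

How often such an estimate holds was counted on some computed cases of the class; for further cases it may hold less often.

B3LYP-D3(BJ)/def2-SVP puts the electronic barriers too low: on the same geometries ωB97M-V/def2-TZVP gives 29.1 kcal/mol for the cyanomethyl member and 28.0 kcal/mol for the acetyl member.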